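The furan `CS[c:9]1[cH:3][cH:2][cH:8]o1` has a methylthio group on C9, one of the two ring carbons bonded to the ring oxygen, and a hydrogen on C8, the other one. The aldehyde `CC(=O)OC[CH:5]=[O:6]` has an acetoxymethyl group on its carbonyl carbon C5, and the aldehyde `O=CC(F)F` has a difluoromethyl group at that position. Nothing else differs between the two reactions.

The acetoxymethyl member, with labels, runs `CS[c:9]1o[cH:8][cH:2][cH:3]1.CC(=O)OC[CH:5]=[O:6]>>CS[C@:9]12O[C@H:8]([CH:2]=[CH:3]1)[C@H:5](COC(C)=O)[O:6]2`. Two bonds form, C8-C5 and C9-O6, and a ring closes across the furan. In the same step C2-C3 rises to a double bond, and C2-C8, C3-C9 and C5-O6 drop to single bonds. The varied group therefore sits directly on an atom that gains a bond.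

What should this one change do to the barrier? The forecaster reasoned that the barrier should depend on how electrophilic C5 would be. It argued that two fluorines would pull electron density from C5 more strongly than one ester oxygen would. It expected that pull to make the carbonyl a better partner for the furan. The forecaster expected the difluoromethyl member to have the lower barrier. It judged that the gap would reflect the difference between the two fluorines and the one ester oxygen.

The level is ωB97M-V/def2-TZVP//B3LYP-D3(BJ)/def2-SVP in the gas phase, the energies are given in electronic energy and a barrier is counted from the separated molecules, unless something else is named. The blind forecast that the difluoromethyl member would have the lower barrier holds: the barrier in electronic energy above the separated molecules at ωB97M-V/def2-TZVP//B3LYP-D3(BJ)/def2-SVP in the gas phase for the difluoromethyl member, 12.8 kcal/mol, is lower than that for the acetoxymethyl member, 17.9 kcal/mol. Concerning the size of the gap, the blind forecast of 2.5 kcal/mol for the gap by which the difluoromethyl member would lie below the other, both barriers taken in electronic energy above the separated molecules at ωB97M-V/def2-TZVP//B3LYP-D3(BJ)/def2-SVP in the gas phase, came out 2.6 kcal/mol too small. In the calculation, the barrier in electronic energy above the separated molecules at ωB97M-V/def2-TZVP//B3LYP-D3(BJ)/def2-SVP in the gas phase of the acetoxymethyl member lies 5.1 kcal/mol above that of the difluoromethyl member.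

What do the two transition states look like? For what comes next, the charges are IAO charges and the bond orders are of Wiberg's kind, in the IAO basis, at B3LYP-D3(BJ)/def2-SVP. C8-C5 is the bond that reaches the carbon with the varied group, and C9-O6 is the bond that closes the ring at the carbon with the methylthio group. Which of these stands further along in each member? At the transition state of the acetoxymethyl member, C8-C5 is further along than C9-O6, and at the transition state of the difluoromethyl member, C9-O6 is less advanced than C8-C5. Side by side, the two members are about the same in the mean share of their change in bond order that the two forming bonds have made, the charge on C8, the charge on C9, the charge on O6 and the synchronicity, all at the transition state. As for the place of the saddle point on the path, the transition state is central in both members.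

The varied group stands on C5. What charge does that carbon carry in each member? In the calculation, the charge on C5 at the transition state of the acetoxymethyl member, 0.13 e, is more positive than that at the transition state of the difluoromethyl member, 0.10 e.

The step ends in the bridged products `CS[C@@]12C=C[C@@H](O1)[C@H](COC(C)=O)O2` and `CS[C@]12C=C[C@H](O1)[C@@H](C(F)F)O2`. Across the whole step, the reaction energy in electronic energy between the separate, relaxed molecules of the two sides at ωB97M-V/def2-TZVP//B3LYP-D3(BJ)/def2-SVP in the gas phase for the acetoxymethyl member, -1.7 kcal/mol, is higher than that for the difluoromethyl member, -5.3 kcal/mol.

How do the two members stand at the level of the geometries themselves? The barrier in electronic energy above the separated molecules at B3LYP-D3(BJ)/def2-SVP in the gas phase for the acetoxymethyl member, 14.4 kcal/mol, is higher than that for the difluoromethyl member, 9.7 kcal/mol.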